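`[cH:2]1[cH:6][n:10][n:4][cH:7][n:3]1.C[C:5](C)=[CH2:8]>>C[C:5]1(C)[C@H:6]2[CH:2]=[N:3][C@H:7]([N:4]=[N:10]2)[CH2:8]1`

`[cH:2]1[cH:6][n:10][n:4][cH:7][n:3]1.CS[C:5](C)=[CH2:8]>>CS[C@:5]1(C)[C@H:6]2[CH:2]=[N:3][C@H:7]([N:4]=[N:10]2)[CH2:8]1`

The pair shown is made of two reactions of a single class: each time, from left to right as drawn, a Diels-Alder reaction of an azine with an alkene or allene.

The single change between the two structures lies on C5: the methyl member carries two methyl groups there, the methylthio member one methyl group and one methylthio group, joined through sulfur. On the left-hand side of each reaction stand two molecules: a six-membered ring of C2, C6, N10, N4, C7 and N3, and an alkene whose double bond C5-C8 ends in the methylene carbon C8. On the right-hand side stands one molecule. Its new bonds are C6-C5 and C7-C8, which link the two alkene carbons to the ring carbons C6 and C7. C5-C8 drops to a single bond. Within the former ring, C6-N10, N4-C7, C2-C6 and C7-N3 are single bonds on the right-hand side, while N10-N4 and C2-N3 are double bonds. C6 and C7 are the bridgeheads of the product, joined by three two-atom bridges. The changed group stands on C5 on both sides, directly on an atom whose bonds change: on the left-hand side on a carbon of the double bond, on the right-hand side on a carbon of the new bond C6-C5.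

Right-hand side less left-hand side, taken between the separate, relaxed molecules of the two sides: that is either member's reaction energy; the structures of reactants and products were optimised once, at B3LYP-D3(BJ)/def2-SVP, and their harmonic frequencies come from that level too; which member has the lower, that is the more negative, reaction energy is said only for differences above 1.0 kcal/mol; the reaction energies compared come from the single level B3LYP-D3(BJ)/def2-SVP, for the gas phase; in the zero-point-corrected energy each molecule's electronic energy is raised by the zero-point energy of its harmonic vibrations.

For the reaction energy in electronic energy the calculation returns -13.7 kcal/mol for the methyl member and -11.2 kcal/mol for the methylthio member: the methyl member is lower in reaction energy by 2.5 kcal/mol.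

The reaction energies in the zero-point-corrected energy are -9.3 kcal/mol (the methyl member) and -7.1 kcal/mol (the methylthio member); the two differ by 2.2 kcal/mol, with the methyl member the lower.

On paper, the methylthio member's reaction forwards and the methyl member's backwards add up to an exchange, whose energy is the methylthio member's reaction energy less the methyl member's.

The shifts from electronic energy to the zero-point-corrected energy are +4.4 kcal/mol (the methyl member) and +4.1 kcal/mol (the methylthio member); the difference between the two changes by 0.3 kcal/mol, from +2.5 kcal/mol to +2.2 kcal/mol.

Within the class (319 counted pairs from 277 reactions), 0.3 kcal/mol is the median size of a difference's change, 4.3 kcal/mol that of a reaction energy's shift; in eight pairs out of ten the change is 0.6 kcal/mol or less; 233 pairs can be ranked in electronic energy, and in the zero-point-corrected energy the ranking is unchanged in 214, reversed in none and lost, as too close, in 19; this pair is one of the pairs counted for the class.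

In the case of one more pair from this class, carry the difference in electronic energy over unchanged; eight times out of ten the difference in the zero-point-corrected energy lies within 0.6 kcal/mol of that; of the 233 ranked pairs the ranking survives in 214; one reaction energy alone shifts by 4.3 kcal/mol in the median, at least double the 0.3 kcal/mol of a difference; the accuracy of the harmonic treatment is not what these counts test.

This pair: a change of 0.3 kcal/mol in the difference, within the 0.6 kcal/mol that covers eight pairs in ten; in electronic energy as in the zero-point-corrected energy, the lower reaction energy belongs to the methyl member.

How often such an estimate holds was counted on some computed cases of the class; for further cases it may hold less often.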